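Start with what you can read off the two drawn molecules: the ketene `C[CH:5]=[C:1]=O` and the aldehyde `COc1ccccc1[CH:6]=[O:4]`. What sits on the reacting atoms? C5 carries a methyl group and a hydrogen. C1 is its neighbour, double-bonded to C5 on one side and to its own oxygen on the other, and it carries no further group. C6 is the aldehyde carbon: it holds one hydrogen, the double bond to O4 and a benzene ring. That ring has a methoxy group on the carbon right next to the one joined to C6.

Which bonds must change? C5-C6 forms and C1-O4 forms. C5-C1 drops to a single bond, and C6-O4 drops to a single bond. Count the atoms of the lactone that results, and you find a four-membered ring.

So where is the fork? Both paths make the same two new bonds. The fork lies in the names of the products: the trans lactone, `COc1ccccc1[C@H:6]1[O:4][C:1](=O)[C@@H:5]1C`, and the cis lactone, `COc1ccccc1[C@H:6]1[O:4][C:1](=O)[C@H:5]1C`. The two lactones differ in how the methyl group on C5 stands to the aryl ring on C6.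

What would you guess from the drawings alone? The forecaster reasoned that C5-C6 would still be long at the transition state. The forecaster expected weak direct repulsion between the methyl group and the aryl ring. It reasoned that an aryl ring on the side of the methyl group would interact favourably with the ketene carbons. The trans arrangement should lose that contact and should gain no real relief. The forecaster expected that the cis lactone path would have the lower barrier, and it guessed a size for the gap as well.

Energies are given in electronic energy at ωB97M-V/def2-TZVP//B3LYP-D3(BJ)/def2-SVP in the gas phase, unless something else is named, and a barrier is counted from the separated molecules. The blind forecast that the cis lactone path would have the lower barrier does not hold: the barrier in electronic energy above the separated molecules at ωB97M-V/def2-TZVP//B3LYP-D3(BJ)/def2-SVP in the gas phase on the trans lactone path, 20.3 kcal/mol, is lower than that on the cis lactone path, 23.0 kcal/mol. And the size of the gap? The blind forecast of 1.5 kcal/mol for the gap by which the cis lactone path would lie below the other, both barriers taken in electronic energy above the separated molecules at ωB97M-V/def2-TZVP//B3LYP-D3(BJ)/def2-SVP in the gas phase, came out 4.2 kcal/mol too large.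

Set the two barriers side by side, and the barrier in electronic energy above the separated molecules at ωB97M-V/def2-TZVP//B3LYP-D3(BJ)/def2-SVP in the gas phase of the trans lactone path lies 2.7 kcal/mol below that of the cis lactone path. The trans lactone path is favoured over the cis lactone path, of the paths computed.

What do you see when you open up the two transition states? Both are built from the same four changing bonds: C5-C6, C1-O4, C5-C1 and C6-O4. You need one definition here: by bond order is meant the Wiberg bond order in the IAO basis, at B3LYP-D3(BJ)/def2-SVP. The two paths are about the same in the mean share of their change in bond order that the two forming bonds have made, the share of its change in bond order that C5-C6 has made and the synchronicity, all at the transition state.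

Where, then, do the two structures part company? Look at the forming carbon-oxygen bond: the share of its change in bond order that C1-O4 has made at the transition state of the cis lactone path, 53%, is smaller than that at the transition state of the trans lactone path, 60%. And within each transition state, which of the two forming bonds has moved on the most? C1-O4 is further along than C5-C6 at the transition state of the cis lactone path, and C1-O4 is further along than C5-C6 at the transition state of the trans lactone path.

What about the whole journey from the starting molecules to each lactone? The reaction energy in electronic energy between the separate, relaxed molecules of the two sides at ωB97M-V/def2-TZVP//B3LYP-D3(BJ)/def2-SVP in the gas phase on the cis lactone path, -34.0 kcal/mol, and that on the trans lactone path, -33.8 kcal/mol, are about the same. Finally, return to the barriers and take the energies from the method that supplied the geometries: the barrier in electronic energy above the separated molecules at B3LYP-D3(BJ)/def2-SVP in the gas phase on the cis lactone path, 16.9 kcal/mol, is higher than that on the trans lactone path, 13.5 kcal/mol.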